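`CCC(=O)[C:2]1=[C:3](OC)[CH2:5][N:1]=[N:8][CH2:7]1>>CCC(=O)[C:2]([C:3](OC)=[CH2:5])=[CH2:7].[N:1]#[N:8]`

`CCC[C:2]1=[C:3](OC)[CH2:5][N:1]=[N:8][CH2:7]1>>CCC[C:2]([C:3](OC)=[CH2:5])=[CH2:7].[N:1]#[N:8]`

Each of the two reactions drawn here, read from left to right, is a retro-Diels-Alder loss of dinitrogen from a 3,6-dihydropyridazine to a diene.

The two structures differ in a single group, the one on C2: a propanoyl group in the propanoyl member, a propyl group in the propyl member. The atom of that group joined to C2 is a carbonyl carbon in the propanoyl member and a methylene carbon in the propyl member. Each reactant is a six-membered ring running through C2, C3, C5, N1, N8 and C7, with a double bond between C2 and C3, a double bond between N1 and N8, a methoxy group on C3, and methylene carbons at C5 and C7. In both members C5-N1 breaks and C7-N8 breaks, and no bond forms between atoms that are unbonded in the reactant. C3-C2 drops to a single bond, C5-C3 rises to a double bond, C2-C7 rises to a double bond, and N8-N1 rises to a triple bond. The varied group sits on C2, which keeps all its neighbours and stands next to C7, an atom that loses its bond to N8. The products are dinitrogen, from N1 and N8, and an open-chain diene with C5 and C7 as its terminal methylene carbons, the methoxy group on C3 and the varied group on C2.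

The two barriers have one kind of zero: the reactant at its lowest located minimum; two barriers that lie 1.0 kcal/mol or less apart count as too close to call; one set of geometries, from the gas phase, serves both media; the numbers compared are electronic energies at B3LYP-D3(BJ)/def2-SVP.

In the gas phase one finds a barrier of 11.4 kcal/mol for the propanoyl member and of 9.7 kcal/mol for the propyl member; between the two lies a gap of 1.7 kcal/mol, the propyl member being the lower.

For the propanoyl member the barrier in a conductor-like polarizable continuum model of toluene is 13.0 kcal/mol, for the propyl member it is 10.9 kcal/mol; the propyl member's is the lower by 2.1 kcal/mol.

Between the gas phase and the conductor-like model of toluene the two barriers move by +1.6 kcal/mol (the propanoyl member) and +1.2 kcal/mol (the propyl member); the gap between the two, counted as the propyl member's barrier less the propanoyl member's, changes from -1.7 kcal/mol to -2.1 kcal/mol, by 0.4 kcal/mol.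

Across 315 counted pairs of 253 reactions in this class, barriers move by 1.1 kcal/mol in the median, gaps by 0.2 kcal/mol, each taken without its sign; in eight of ten pairs the gap moves by 0.4 kcal/mol at most; where the gap is called in the gas phase, in 144 pairs, the order holds in the conductor-like model of toluene in 127, turns in none and is too close to call in 17; this pair is one of those counted.

When a further pair of the class is taken up, the gap in the gas phase stands for the gap in the conductor-like model of toluene, give or take 0.4 kcal/mol in eight cases of ten; a barrier by itself moves by 1.1 kcal/mol in the median, at least twice as far as a gap (0.2 kcal/mol); how true the continuum model is lies outside these numbers.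

The gap of this pair moves by 0.4 kcal/mol, which lies within the 0.4 kcal/mol of eight in ten; the order of the two holds, with the propyl member the lower in the gas phase as in the conductor-like model of toluene.

How often such an estimate holds was counted on some computed cases of the class; for further cases it may hold less often.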